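What do the four paths share, before anything is computed? They start from the same two molecules, the dipole `CC(C)/[CH:5]=[S+:8]/[O-:7]` and the alkene `CO/[CH:2]=[CH:3]/C`. C5 carries the isopropyl group, C2 the methoxy group and C3 the methyl group. In each path two bonds form, one at C5 and one at O7, and the product holds a ring of five atoms: C5, S8, O7 and the two alkene carbons. As drawn, C5-S8 drops to a single bond and C2-C3 drops to a single bond.

What has to be known next is where the paths part. Two choices name them: which alkene carbon meets C5, and whether the transition state is endo or exo. Endo and exo go by the alkene's methyl group here, and not by its ether group.

Take the endo methyl-bearing carbon at carbon path, drawn as `CC(C)/[CH:5]=[S+:8]/[O-:7].CO/[CH:2]=[CH:3]/C>>CO[C@H:2]1[O:7][S:8][C@H:5](C(C)C)[C@@H:3]1C`: here C5-C3 forms and O7-C2 forms. The endo methyl-bearing carbon at carbon path: this sulfine has two forms, and this step starts from the one with the larger group on carbon across from the oxygen; its barrier and reaction energy count from that form alone. The exo methyl-bearing carbon at oxygen path pairs the atoms the other way, `CC(C)/[CH:5]=[S+:8]/[O-:7].CO/[CH:2]=[CH:3]/C>>CO[C@@H:2]1[C@H:5](C(C)C)[S:8][O:7][C@H:3]1C`: here C5-C2 forms and O7-C3 forms. The exo methyl-bearing carbon at oxygen path: this sulfine has two forms, and this step starts from the one with the larger group on carbon across from the oxygen; its barrier and reaction energy count from that form alone. The endo methyl-bearing carbon at oxygen path makes those two bonds as well and ends in `CO[C@@H:2]1[C@@H:3](C)[O:7][S:8][C@H:5]1C(C)C`. The endo methyl-bearing carbon at oxygen path: this sulfine has two forms, and this step starts from the one with the larger group on carbon across from the oxygen; its barrier and reaction energy count from that form alone. In the exo methyl-bearing carbon at carbon path, C5-C3 forms and O7-C2 forms, and the product is `CO[C@H]1OS[C@@H](C(C)C)[C@@H]1C`. The exo methyl-bearing carbon at carbon path: this sulfine has two forms, and this step starts from the one with the larger group on carbon across from the oxygen; its barrier and reaction energy count from that form alone.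

A careful reader now needs three answers. How far have the new bonds come at each transition state? How high is each barrier above the shared starting point? And which of the quantities at hand go with those barriers?

Start with the bonds, and with what the words mean: bond orders are Wiberg bond orders in the IAO basis and charges are IAO charges, at B3LYP-D3(BJ)/def2-SVP. On average the two forming bonds stand at 31% of their change in bond order at the transition state of the endo methyl-bearing carbon at carbon path, and at the transition state of the endo methyl-bearing carbon at carbon path, C5-C3 is further along than O7-C2. Turning to the exo path with those bonds, on average the two forming bonds stand at 32% of their change in bond order at the transition state of the exo methyl-bearing carbon at carbon path, and C5-C3 is further along than O7-C2 at the transition state of the exo methyl-bearing carbon at carbon path. Where C5-C2 forms, on average the two forming bonds stand at 39% of their change in bond order at the transition state of the exo methyl-bearing carbon at oxygen path, and on average the two forming bonds stand at 39% of their change in bond order at the transition state of the endo methyl-bearing carbon at oxygen path. Can these transition states be placed along the path at all? The transition state is early in all four paths.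

Only now do energies enter, and a reader has to know what they are: unless the sentence names something else, read every energy as electronic energy at ωB97M-V/def2-TZVP on geometries from B3LYP-D3(BJ)/def2-SVP in the gas phase and every barrier as measured from the separated molecules. In the calculation, in rising order of the barrier in electronic energy above the separated molecules at ωB97M-V/def2-TZVP//B3LYP-D3(BJ)/def2-SVP in the gas phase: the exo methyl-bearing carbon at carbon path, 13.5 kcal/mol; the endo methyl-bearing carbon at carbon path, 14.8 kcal/mol; the endo methyl-bearing carbon at oxygen path, 22.2 kcal/mol, and the exo methyl-bearing carbon at oxygen path, 22.7 kcal/mol, about the same. What separates the two paths that share C5-C3 and O7-C2? Here the barrier in electronic energy above the separated molecules at ωB97M-V/def2-TZVP//B3LYP-D3(BJ)/def2-SVP in the gas phase of the endo methyl-bearing carbon at carbon path lies 1.3 kcal/mol above that of the exo methyl-bearing carbon at carbon path, and the exo methyl-bearing carbon at carbon path is favoured over the endo methyl-bearing carbon at carbon path, of the paths computed. Across the two pairings of atoms, the barrier in electronic energy above the separated molecules at ωB97M-V/def2-TZVP//B3LYP-D3(BJ)/def2-SVP in the gas phase of the exo methyl-bearing carbon at carbon path lies 9.2 kcal/mol below that of the exo methyl-bearing carbon at oxygen path, and the barrier in electronic energy above the separated molecules at ωB97M-V/def2-TZVP//B3LYP-D3(BJ)/def2-SVP in the gas phase of the endo methyl-bearing carbon at oxygen path lies 8.7 kcal/mol above that of the exo methyl-bearing carbon at carbon path.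

A sceptic then asks about the products. They come in this sequence, in rising order of the reaction energy in electronic energy between the separate, relaxed molecules of the two sides at ωB97M-V/def2-TZVP//B3LYP-D3(BJ)/def2-SVP in the gas phase: the endo methyl-bearing carbon at carbon path, -41.2 kcal/mol, and the exo methyl-bearing carbon at carbon path, -41.0 kcal/mol, about the same; the endo methyl-bearing carbon at oxygen path, -35.4 kcal/mol; the exo methyl-bearing carbon at oxygen path, -33.3 kcal/mol. Does the reaction energy go along with the barrier here? Among the four paths, in every pair that differs in both, the lower barrier in electronic energy above the separated molecules at ωB97M-V/def2-TZVP//B3LYP-D3(BJ)/def2-SVP in the gas phase goes with the lower reaction energy between the separate, relaxed molecules of the two sides; in one further pair the barrier differs though the reaction energy does not. Next come the charges at the transition states. The optimised structures have C2 with a charge of 0.12 e at the transition state of the exo methyl-bearing carbon at carbon path, and C2 with a charge of 0.04 e at the transition state of the exo methyl-bearing carbon at oxygen path. For O7 itself, in rising order of the charge on O7 at the transition state: the endo methyl-bearing carbon at carbon path, -0.80 e, and the exo methyl-bearing carbon at carbon path, -0.80 e, about the same; the endo methyl-bearing carbon at oxygen path, -0.73 e, and the exo methyl-bearing carbon at oxygen path, -0.73 e, about the same. Does the charge on O7 go along with the barrier here? Among the four paths, in every pair that differs in both, the lower barrier in electronic energy above the separated molecules at ωB97M-V/def2-TZVP//B3LYP-D3(BJ)/def2-SVP in the gas phase goes with the more negative charge on O7 at the transition state; in one further pair the barrier differs though that charge does not. How even is the making of the two new bonds? Set side by side, in rising order of the synchronicity at the transition state: the exo methyl-bearing carbon at carbon path, 0.64, and the endo methyl-bearing carbon at carbon path, 0.68, about the same; the endo methyl-bearing carbon at oxygen path, 0.83, and the exo methyl-bearing carbon at oxygen path, 0.86, about the same. Does the mean share of change in bond order go along with the barrier here? Among the four paths, in every pair that differs in both, the lower barrier in electronic energy above the separated molecules at ωB97M-V/def2-TZVP//B3LYP-D3(BJ)/def2-SVP in the gas phase goes with the smaller mean share of their change in bond order that the two forming bonds have made at the transition state; in one further pair the barrier differs though that share does not.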